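`C[C@:9]12[C@@H](C(N)=O)C[C@H:6]([CH:5]=[N:2]1)[N:7]=[N:8]2`

Bonds to account for: C9-N8 and N7-C6, in the reaction as drawn, `C[C@:9]12[C@@H](C(N)=O)C[C@H:6]([CH:5]=[N:2]1)[N:7]=[N:8]2>>C[C:9]1=[N:2][CH:5]=[CH:6]C[C@@H]1C(N)=O.[N:7]#[N:8]`. As drawn, from left to right, this step is a retro-Diels-Alder loss of dinitrogen from the bridged adduct of an azine and an alkene or allene.

Left side, one molecule, `C[C@@:9]12[N:2]=[CH:5][C@@H:6](C[C@@H]1C(N)=O)[N:7]=[N:8]2`: a bicycle with C9 and C6 as bridgeheads and three bridges of two atoms each. One bridge is N2 and C5, joined by a double bond; another is N8 and N7, also joined by a double bond. The third is a pair of ring carbons, and the one attached to C9 bears the primary amide group.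

Right side, two molecules: `CC1=NC=CC[C@@H]1C(N)=O` and dinitrogen, `N#N`. The first is a six-membered ring with one nitrogen and two double bonds.

Now the bond ledger. C9-N8 breaks and N7-C6 breaks, which cuts the N8 and N7 bridge out of the bicycle. N8-N7 is double on the left and triple on the right. C9-N2 rises to a double bond, C5-N2 drops to a single bond, and C6-C5 rises to a double bond. Note for later: no new link appears between atoms that were unconnected on the left; every new bond here is an added bond between neighbours.

C9 and C6 are stereocentres on the left, and neither is one on the right. At the reacting atoms, C9 carries a methyl group, and C6 and C5 each carry one hydrogen.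

The geometries, the harmonic frequencies and the energies all come from one level, B3LYP-D3(BJ)/def2-SVP in the gas phase; each reaction energy is the difference between the separate, relaxed molecules of the two sides: what the product side has, less what the reactant side has; throughout this class one molecule becomes two; each species counts as an ideal gas at 1 atm, 298.15 K. For this step the calculation gives a reaction energy of -31.9 kcal/mol in electronic energy and of -47.4 kcal/mol in free energy: its correction is -15.5 kcal/mol. One molecule ends as two, so vibration has turned into free motion: the entropy term alone comes to -13.1 kcal/mol; the remaining -2.4 kcal/mol of the correction comes from zero-point energy and thermal enthalpy. Taking every class together, over 8,144 computed steps in which one molecule becomes two, none larger than 24 non-hydrogen atoms, -15.1 kcal/mol is the median correction, and from -17.1 kcal/mol to -13.3 kcal/mol lie four in five; for a similar step of a class not counted here: take 15.1 kcal/mol off its electronic reaction energy; margin 2.0 kcal/mol. That margin comes from the steps counted, most of which lose a small molecule, and does not hold for every class: many steps that split a molecule take off about 18 kcal/mol. Narrowed to this class (538 counted steps) the median correction is -15.3 kcal/mol and four in five fall between -15.8 kcal/mol and -14.9 kcal/mol; the step told here stands inside that range. Knowing the class sharpens the estimate: take 15.3 kcal/mol off the electronic reaction energy of a further step to reach the one in free energy, margin 0.5 kcal/mol (how far that range reaches from its median); it is the correction's spread that the margin measures: how accurate the reaction energy is at this level is another matter. On this step, by the count of molecules alone, -31.9 kcal/mol less 15.1 kcal/mol gives -47.0 kcal/mol, 0.4 kcal/mol from the computed -47.4 kcal/mol: inside the count's margin of 2.0 kcal/mol. By the class's rule the estimate is -31.9 kcal/mol less 15.3 kcal/mol, or -47.2 kcal/mol: a gap of 0.2 kcal/mol to the computed -47.4 kcal/mol, inside that rule's margin of 0.5 kcal/mol; of the two the class's rule lands nearer.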